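`CC(C)/[CH:6]=[S+:2]/[O-:5].C1CC([CH:1]=[CH2:4])C1>>CC(C)[C@@H:6]1[S:2][O:5][C@@H:1](C2CCC2)[CH2:4]1`

`CC(C)/[CH:6]=[S+:2]/[O-:5].Fc1c(F)c(F)c([CH:1]=[CH2:4])c(F)c1F>>CC(C)[C@H:6]1[S:2][O:5][C@H:1](c2c(F)c(F)c(F)c(F)c2F)[CH2:4]1`

The pair shown is made of two reactions of a single class: from left to right as drawn, a 1,3-dipolar cycloaddition of a sulfine (a thiocarbonyl oxide) to an alkene each time.

The same sulfine stands on the left-hand side of the cyclobutyl member and of the pentafluorophenyl member: C6 carries an isopropyl group and is double-bonded to S2, and S2, drawn with a positive charge, is bonded to O5, drawn with a negative charge. Beside it, each member has an alkene in which the methylene carbon C4 is double-bonded to C1, and C1 carries one hydrogen and the group that varies. The right-hand side of each member is one neutral molecule, with a five-membered ring of C6, S2, O5, C1 and C4. Two new bonds close that ring: C6-C4 joins the sulfine carbon to the methylene end of the alkene, and O5-C1 joins the oxygen to the other alkene carbon. C6-S2 drops to a single bond, and C4-C1 drops to a single bond. The formal charges on S2 and O5 are gone. The one group changed is the substituent on C1: a cyclobutyl ring, joined through one of its ring carbons, in the cyclobutyl member, and a pentafluorophenyl ring in the pentafluorophenyl member. On both sides of the reaction it sits directly on an atom whose bonds change: on the left on the alkene carbon C1, on the right on the ring carbon C1 that holds the new bond to O5.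

Two reaction energies within 1.0 kcal/mol of each other are too close to call; otherwise the more negative one is named as the lower; what is compared throughout is the electronic reaction energy in the gas phase; one definition serves both members: right-hand side less left-hand side, taken between the separate, relaxed molecules of the two sides; structures are not part of the comparison: reactants and products are those optimised at B3LYP-D3(BJ)/def2-SVP for both levels.

The reaction energies at B3LYP-D3(BJ)/def2-SVP are -46.8 kcal/mol (the cyclobutyl member) and -42.1 kcal/mol (the pentafluorophenyl member); the cyclobutyl member's reaction energy is the lower of the two, by 4.7 kcal/mol.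

For the reaction energy at ωB97M-V/def2-TZVP the calculation returns -37.9 kcal/mol for the cyclobutyl member and -34.3 kcal/mol for the pentafluorophenyl member, so that the cyclobutyl member lies 3.6 kcal/mol lower.

The pentafluorophenyl member's reaction energy less the cyclobutyl member's equals the energy of an exchange on paper, in which the pentafluorophenyl member's reaction runs forwards and the cyclobutyl member's backwards.

The cyclobutyl member's reaction energy shifts by +8.9 kcal/mol between B3LYP-D3(BJ)/def2-SVP and ωB97M-V/def2-TZVP; the pentafluorophenyl member's shifts by +7.8 kcal/mol; the difference between the two changes by 1.1 kcal/mol, from +4.7 kcal/mol to +3.6 kcal/mol.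

Within the class (480 counted pairs from 376 reactions), one reaction energy shifts by 8.2 kcal/mol and a pair's difference by 0.8 kcal/mol (median sizes); in eight pairs out of ten the difference changes by 1.7 kcal/mol at most; of 374 pairs with a lower member at B3LYP-D3(BJ)/def2-SVP, that member is still the lower at ωB97M-V/def2-TZVP in 318, the other one in 3, and the call is too close in 53; this pair is part of that count.

On a further pair from this class, estimate the difference at ωB97M-V/def2-TZVP by the one at B3LYP-D3(BJ)/def2-SVP; eight times out of ten the two lie within 1.7 kcal/mol; the lower member stays the lower in 318 of 374 pairs that can be ranked; one reaction energy alone shifts by 8.2 kcal/mol in the median, at least double the 0.8 kcal/mol of a difference; what is measured is the change of level, not the error of either level.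

For this pair the rule is off by 1.1 kcal/mol, a miss within the 1.7 kcal/mol that covers eight pairs in ten; at B3LYP-D3(BJ)/def2-SVP as at ωB97M-V/def2-TZVP, the lower reaction energy belongs to the cyclobutyl member.

How often such an estimate holds was counted on some computed cases of the class; for further cases it may hold less often.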